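What could the forecaster see, and what not? I take stock. It saw the two reactants, `O/[CH:1]=[CH:6]/C[CH:3]=[CH2:8]` and `C[NH:4]C`. It saw the one product, `C[N:4](C)[CH:1](O)[CH:6]1C[CH:3]1[CH3:8]`. It was told which bonds change. It saw no number from any calculation.

I read the structures myself before going on. In the reactants, C1 carries the hydroxyl group and is drawn with a double bond to C6. One methylene group separates C6 from C3. C3 is drawn with a double bond to the terminal carbon C8. The amine has N4 with two methyl groups and H4. In the product, C1-N4 forms. C6-C3 forms, and this new bond closes a small carbon ring that holds the methylene group. C8-H4 forms, so C8 turns into a methyl group. N4-H4 breaks. C1-C6 drops to a single bond. C3-C8 drops to a single bond. The reacting atoms N4, C1, C6, C3, C8 and H4 make a ring of six atoms at the transition state.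

Now the forecaster's reasoning. The forecaster reasoned that the hydroxyl group makes the C1-C6 double bond a poor partner for a nucleophilic nitrogen. It reasoned that the amine gives up its hydrogen reluctantly, so handing H4 to an unactivated terminal carbon should be costly. It expected the closing of the small carbon ring to add to the cost. The forecaster thought that none of the substituents would help in any specific way. A barrier above that of ordinary pericyclic steps was therefore expected. For the geometry, the forecaster pictured C1-N4 as partly formed. It pictured N4-H4 as stretched but not yet broken. With forming and breaking bonds expected to stand at comparable stages, the transition state should sit centrally between the two sides.

Next, what the calculation gives. I begin with geometry. The saddle point shows C8-H4 at 1.57 Å and C1-N4 at 1.60 Å and C6-C3 at 2.08 Å and N4-H4 at 1.18 Å at the transition state.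

How far has each bond changed? I fix the terms: by bond order is meant the Wiberg bond order in the IAO basis, by charge the IAO charge, at B3LYP-D3(BJ)/def2-SVP on the data set's geometries. On the bond to nitrogen: C1-N4 stands at 77% of its change in bond order at the transition state. On the ring-closing bond: C6-C3 stands at 47% of its change in bond order. On the two bonds to H4: N4-H4 stands at 40% of its change in bond order, and C8-H4 stands at 33% of its change in bond order. I set the carbon-nitrogen bond against each of the others. At the transition state, C6-C3 is less advanced than C1-N4. At the transition state, N4-H4 is less advanced than C1-N4. At the transition state, C8-H4 is less advanced than C1-N4. With C1-N4 this far ahead, the forming and breaking bonds are less evenly advanced than the forecaster expected. For the whole set, on average the four forming and breaking bonds stand at 49% of their change in bond order at the transition state. The calculation also gives a synchronicity of 0.81 at the transition state. Where does the charge sit? The calculation gives C8 with a charge of -0.53 e at the transition state and C6 with a charge of -0.36 e.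

Now I need energies. One convention for them: unless something else is named, an energy here is an electronic energy at B3LYP-D3/TZVP in the gas phase, and a barrier is counted from the separate reactants, each as the data set optimised it on its own. The saddle point and the energies, at B3LYP-D3/TZVP, come from the RGD1 data set, which assigned the saddle point to this reaction with a trained classifier and reports no path followed from it at a DFT level; ours, on the data set's geometries, are the bond orders and charges, at B3LYP-D3(BJ)/def2-SVP. The calculation gives a barrier in electronic energy at B3LYP-D3/TZVP in the gas phase (above the separate reactants, each as the data set optimised it on its own) that comes to 49.5 kcal/mol. For the balance of the two sides it gives a -13.6 kcal/mol reaction energy in electronic energy at B3LYP-D3/TZVP in the gas phase (between the molecules of the two sides, each as the data set optimised it on its own). For the way back it gives a reverse barrier in electronic energy at B3LYP-D3/TZVP in the gas phase (above the product as the data set optimised it on its own) that comes to 63.1 kcal/mol.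

I go through the verdicts item by item. On the barrier: the blind forecast of 55.0 kcal/mol for the barrier in electronic energy at B3LYP-D3/TZVP in the gas phase (above the separate reactants, each as the data set optimised it on its own) came out 5.5 kcal/mol too high. On the carbon-nitrogen distance: the blind forecast of 2.05 Å for C1-N4 at the transition state came out 0.45 Å too long. On the bond from nitrogen to H4: the forecast of 1.30 Å for N4-H4 came out 0.12 Å too long, which counts as a hit. On the position of the saddle point: the blind forecast that the transition state would be central holds: the saddle point is central.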